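At the reactant end of the path, before any bond has started to change, the molecule is an aryl imidate, and the reaction as drawn takes it to a tertiary amide: `C/[C:1](=[N:4]\CC#N)[O:2][c:9]1ccccc1>>C[C:1]([N:4](CC#N)[c:9]1ccccc1)=[O:2]`. As drawn, from left to right, this step is a Chapman rearrangement.

Take the reactant atom by atom. C1 is the central carbon: it carries a methyl group, a double bond to N4 and a single bond to O2. O2 links C1 to a phenyl ring, and C9 is the ring carbon bonded to that oxygen. N4 has one further substituent, a cyanomethyl group, so a methylene carbon stands directly on N4 and the cyano group stands on that methylene carbon. The phenyl ring bears no substituent, and the two ring carbons next to C9 each carry a hydrogen. Neither side carries a formal charge. One molecule stands at each end of the step, with the same atoms on both sides, and nothing is added or lost.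

Now the changes. The phenyl group moves from oxygen to nitrogen, and C9 is the carbon that changes partners. C9-N4 forms and C9-O2 breaks. In the same step, O2-C1 rises to a double bond and C1-N4 drops to a single bond. All of the bond changes lie among four atoms: C1, O2, N4 and C9.

A count of neighbours makes the bookkeeping plain. C9 has three neighbours at both ends of the path, two ring carbons and one heteroatom, and the heteroatom is O2 in the reactant and N4 in the product. O2 goes from two neighbours to one and ends as the oxygen of a carbonyl group, bonded to C1 alone. N4 goes from two neighbours to three: in the product it carries C1, C9 and the methylene carbon of the cyanomethyl group. C1 has the same three neighbours throughout, the methyl carbon, O2 and N4. The methyl group stays on C1, and the cyanomethyl group stays on N4. The product is therefore an acetamide whose nitrogen bears both the phenyl ring and the cyanomethyl group.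

At B3LYP-D3(BJ)/def2-SVP in the gas phase: electronic energies, counted from the minimum at the reactant end of the path; a bond's progress is the share made of its change in Wiberg bond order between the path's two ends. This step's barrier is 42.6 kcal/mol and its reaction energy -17.6 kcal/mol. The saddle point in numbers: C9-N4 1.87 Å (bond order 0.49) and C9-O2 1.76 Å (bond order 0.53). On the mean the two forming and breaking bonds have come 46% of their way at the saddle point; the 132 steps of its class computed alike show a median of 46%, eight of ten between 45% and 47%: this step lies at that median. Up to a reaction energy of -18.7 kcal/mol, their median, these steps make up the more downhill half, with saddle points at a median of 46%; the other half at 46%: within a point of each other: in this class the two halves do not part; this step is of the less downhill half. Its class beside two others computed alike, in the order of their median reaction energies; each gives that median and the median of how far the bonds have come at the saddle points: 78 steps of the kind a Diels-Alder reaction with an alkyne as the dienophile: -54.9 kcal/mol, 29%; this step's own class, 132 steps: -18.7 kcal/mol, 46%; 125 steps of the kind an uncatalysed transfer of two hydrogens from an alcohol to a carbonyl group: +6.0 kcal/mol, 51%. In this step's class the bonds have come within one point of the class's median in eight of ten or more of the steps: so much to allow for on a next step of the class.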